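Two bonds to track: in `COC[C:10]#[N+:7][CH-:1][C:9](C)=[C:8](C)[CH3:6]>>COC/[CH:10]=[N:7]/[CH:1]=[C:9](/C)[C:8](C)=[CH2:6]`, H6-C10 has to form and H6-C6 has to break. As drawn, from left to right, this step is a [1,6] shift of hydrogen from a methyl group, cis to the dipole on the far carbon of the vinyl group, to the nitrile carbon of a C-vinyl nitrile ylide, giving a 2-azatriene.

Now read the chain that links those two carbons. C6 is a methyl carbon on C8, and C8 carries a second methyl group. C8 is double-bonded to C9, which bears a methyl group of its own and is joined to C1. C1 holds the formal negative charge and is bonded to N7, the formally positive nitrogen. N7 is triple-bonded to C10, which bears the methoxymethyl group. In the product, that nitrogen has a double bond to C10 and neither atom has a formal charge. The drawing also rewrites the chain: C6-C8 rises to a double bond, C8-C9 drops to a single bond, and C9-C1 rises to a double bond.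

What is open? How long are the two bonds to H6 at the saddle point, how far has each come, and how high is the climb?

Start with the ends of the path, where the calculation has H6-C6 at 1.11 Å at the reactant end of the path and H6-C10 at 1.11 Å at the product end of the path. The saddle point, with a single imaginary frequency of 1021i cm-1, has 1.43 Å for H6-C10 and 1.29 Å for H6-C6 at the transition state.

How far has each bond come? Here by bond order is meant the Wiberg bond order in the IAO basis, by charge the IAO charge, at B3LYP-D3(BJ)/def2-SVP. H6-C6 and H6-C10 are about equally far along at the transition state. In numbers, H6-C6 has made 42% of its change in bond order at the transition state, and H6-C10 has made 41% of its change in bond order.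

And the chain? The transition state has a bond order of 1.25 for C6-C8, a bond order of 1.48 for C8-C9 and a bond order of 1.29 for C9-C1. The drawing shows a single bond from the nitrogen to C1 on both sides, and the calculation has a bond order of 1.41 for N7-C1.

Does the moving hydrogen change its charge on the way? The computed values are H6 with a charge of 0.13 e at the reactant end of the path and H6 with a charge of 0.13 e at the transition state.

Where between reactant and product does this structure lie? The saddle point is central, and the path runs in one stage.

How high is the climb, then? Note the convention: what follows is electronic energy at ωB97M-V/def2-TZVP on geometries from B3LYP-D3(BJ)/def2-SVP in the gas phase, with each barrier counted from the reactant at its lowest located minimum, wherever nothing else is named. For this step the calculation gives a 15.0 kcal/mol barrier in electronic energy above the reactant at its lowest located minimum at ωB97M-V/def2-TZVP//B3LYP-D3(BJ)/def2-SVP in the gas phase.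

And where does the step end? It ends with a reaction energy of -25.3 kcal/mol in electronic energy between the reactant and the product, each at its lowest located minimum at ωB97M-V/def2-TZVP//B3LYP-D3(BJ)/def2-SVP in the gas phase.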